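Notes to self on one step. The forecaster had the structures, the list of bonds that change, the level, the medium and the question; it had no number of the calculation. The drawing comes first.

`[cH:3]1[cH:7][cH:10][n:4][n:9][cH:5]1.CN(C)/[CH:11]=[CH:6]/C#N>>CN(C)[C@H:11]1[C@@H:10]2[CH:7]=[CH:3][C@@H:5]([N:9]=[N:4]2)[C@@H:6]1C#N`

As drawn, from left to right, this step is a Diels-Alder reaction of an azine with an alkene.

Partner A is `[cH:3]1[cH:7][cH:10][n:4][n:9][cH:5]1`, which bears C3, N4, C5, C7, N9 and C10, and partner B is `CN(C)/[CH:11]=[CH:6]/C#N`, which bears C6 and C11.

Going round the ring of partner A, one meets C3, C7, C10, N4, N9, C5 and then C3 again. C5 and C10 are the two ring carbons bonded to nitrogen. In partner B, C11 bears the dimethylamino group, C6 bears the cyano group, and a double bond joins them. As drawn, C5-C6 and C10-C11 form. The two nitrogens stay bonded to each other and bridge C5 and C10 in the product. There N4-N9 rises to a double bond, C3-C7 rises to a double bond, and C11-C6 drops to a single bond.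

From the structures one would expect C5 and C10 to be the electrophilic ends of partner A, each sitting next to a nitrogen. The forecaster reasoned that the dimethylamino group on C11 would make C6 the nucleophilic carbon. It reasoned that C6 should reach toward C5 first. The forecaster expected C5-C6 to be the short one of the two new bonds at the transition state. It expected C10-C11 to be still long there. The forecaster judged that the ring would have to give up its stabilization and pucker to bring C5 and C10 into reach. It argued that partner B would have to twist its two groups out of plane. The forecaster expected these costs to make up the barrier above the complex of the two partners. The forecaster concluded that the transition state should be central overall.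

Now for the calculation. The saddle point of this step carries a single imaginary frequency of 424i cm-1. Start at the C5 end of partner A, where the optimised structure has C5-C6 at 1.83 Å at the transition state. The forecast of 2.05 Å for C5-C6 is 0.22 Å longer than the calculated value. At the other end of the ring, the computed structure has C10-C11 at 2.39 Å. The forecast of 2.60 Å for C10-C11 is 0.21 Å longer than the calculated value. For scale, the path ends with C5-C6 at 1.56 Å at the product end of the path and C10-C11 at 1.59 Å.

Bond orders come in here, and charges with them: the charges are IAO charges and the bond orders are of Wiberg's kind, in the IAO basis, at B3LYP-D3(BJ)/def2-SVP. The two new bonds stand at a bond order of 0.62 for C5-C6 at the transition state and a bond order of 0.27 for C10-C11. On the way to the product, C5-C6 has covered 66% of the way to its product bond order, and C10-C11 has covered 30% of the way to its product bond order. The two forming bonds have made 48% of their change in bond order on average. As for where the saddle point lies on the path, the blind forecast that the transition state would be central holds: the saddle point is central.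

The motion over the saddle point divides like this: C5-C6 makes up 63% of the stretching of the two forming bonds in the imaginary mode, and C10-C11 makes up 37% of the stretching of the two forming bonds in the imaginary mode. Inside the ring of partner A, the structure has a bond order of 1.63 for N4-N9 at the transition state and a bond order of 1.65 for C3-C7. Charge moves between the two molecules as well: partner B has given up 0.23 e of charge at the transition state, and partner A has taken up 0.23 e of charge at the transition state.

Energies last. What follows is electronic energy at ωB97M-V/def2-TZVP on geometries from B3LYP-D3(BJ)/def2-SVP in the gas phase, with each barrier counted from the complex of the two partners, wherever nothing else is named. The frontier orbitals open this part, with the HOMO of partner B at -5.9 eV at B3LYP-D3(BJ)/def2-SVP and the LUMO of partner A at -1.6 eV at B3LYP-D3(BJ)/def2-SVP. The gap from the HOMO of partner B to the LUMO of partner A at B3LYP-D3(BJ)/def2-SVP, 4.3 eV, is smaller than the gap from the HOMO of partner A to the LUMO of partner B at B3LYP-D3(BJ)/def2-SVP, 5.9 eV. Across the whole step the calculation has a 10.1 kcal/mol reaction energy between the minima at the two ends of the path, in electronic energy at ωB97M-V/def2-TZVP//B3LYP-D3(BJ)/def2-SVP in the gas phase. Now the climb itself. Level after level on the same structures (the saddle point and the minima on both sides, from B3LYP-D3(BJ)/def2-SVP), the barrier in electronic energy above the complex of the two partners in the gas phase reads 39.3 kcal/mol at B3LYP-D3(BJ)/def2-SVP, 38.6 kcal/mol at B3LYP-D3(BJ)/6-31G(d), 40.9 kcal/mol at B3LYP-D3(BJ)/def2-TZVP, 39.9 kcal/mol at M06-2X/def2-TZVP and 39.7 kcal/mol at ωB97M-V/def2-TZVP. The blind forecast of 26.0 kcal/mol for the barrier in electronic energy above the complex of the two partners at ωB97M-V/def2-TZVP//B3LYP-D3(BJ)/def2-SVP in the gas phase lies 13.7 kcal/mol under the calculated value.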